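`COc1cccc([C:1](=[O:8])[CH:7]=[C:4]=[O:6])c1.[CH2:3]=[O:2]>>COc1cccc([C:1]2=[CH:7][C:4](=[O:6])[O:2][CH2:3][O:8]2)c1`

`FC(F)(F)[C:1]([CH:7]=[C:4]=[O:6])=[O:8].[CH2:3]=[O:2]>>FC(F)(F)[C:1]1=[CH:7][C:4](=[O:6])[O:2][CH2:3][O:8]1`

As drawn, from left to right, either reaction is a [4+2] cycloaddition of an alpha-oxoketene with a carbonyl compound to a 1,3-dioxin-4-one.

The one change between the two drawings is the group on C1: a 3-methoxyphenyl ring in the 3-methoxyphenyl member, a trifluoromethyl group in the trifluoromethyl member. On the aryl ring, the methoxy group stands meta to the ring carbon bonded to C1. In each member, the alpha-oxoketene has a ketone carbon, C1, double-bonded to O8. C1 is also joined to C7, a carbon with one hydrogen. C7 is double-bonded to C4, and C4 is double-bonded to O6, giving the ketene end of the molecule. The partner in both reactions is formaldehyde, with its carbon C3 double-bonded to O2.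

Two bonds form, the same two in both members: O8-C3 and C4-O2. The ketone oxygen joins the formaldehyde carbon, and the ketene carbon joins the formaldehyde oxygen. C3-O2, O8-C1 and C7-C4 each drop to a single bond, and C1-C7 rises to a double bond. C1 is in neither new bond, but it is bonded directly to O8, and the changed group therefore sits next to an atom that gains a bond.

Each product is a six-membered ring holding two oxygens. Read round the ring, the atoms run C1, C7, C4, O2, C3, O8. C4 carries O6 as a carbonyl oxygen outside the ring, C3 is a methylene between O2 and O8, and C1 carries the group that differs.

Gaps of 1.0 kcal/mol or less are left uncalled; the numbers compared are electronic energies in the gas phase; both members' barriers are counted from the separated molecules; no structure is optimised anew for either level: the geometries are those of B3LYP-D3(BJ)/def2-SVP.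

At M06-2X/def2-TZVP the barrier is 4.3 kcal/mol for the 3-methoxyphenyl member and 3.0 kcal/mol for the trifluoromethyl member; the gap is 1.3 kcal/mol, and the lower barrier is the trifluoromethyl member's.

At ωB97M-V/def2-TZVP one finds a barrier of 3.3 kcal/mol for the 3-methoxyphenyl member and of 2.3 kcal/mol for the trifluoromethyl member; the gap, 1.0 kcal/mol, is too close to call.

Set against M06-2X/def2-TZVP, ωB97M-V/def2-TZVP moves the 3-methoxyphenyl member's barrier by -1.0 kcal/mol and the trifluoromethyl member's by -0.7 kcal/mol; the gap between the two, counted as the trifluoromethyl member's barrier less the 3-methoxyphenyl member's, changes from -1.3 kcal/mol to -1.0 kcal/mol, by 0.3 kcal/mol.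

Taking the counted pairs of the class together, 628 pairs of 377 reactions, barriers move by 1.3 kcal/mol in the median, gaps by 0.3 kcal/mol, each taken without its sign; in eight of ten pairs the gap moves by 0.6 kcal/mol at most; the order that is called at M06-2X/def2-TZVP, in 302 pairs, stands at ωB97M-V/def2-TZVP in 245, is turned round in none and is too close to call in 57; the count holds this pair too.

If a further pair of this class is in question, take the gap at M06-2X/def2-TZVP as the estimate of the gap at ωB97M-V/def2-TZVP, usually to within 0.6 kcal/mol; the barriers themselves move at least twice as far: 1.3 kcal/mol in the median against 0.3 kcal/mol; the 0.6 kcal/mol comes from the spread of the gaps' moves and holds nothing of the error of either level.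

This pair's own move of the gap, 0.3 kcal/mol, lies within the 0.6 kcal/mol of eight in ten; and the order that is called at M06-2X/def2-TZVP cannot be called at ωB97M-V/def2-TZVP.

How often such an estimate holds was counted on some computed cases of the class; for further cases it may hold less often.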